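What could the forecaster see? It could see the structures and the bonds that change. It could see no number of the calculation. I put myself in the same place and read the drawing.

The step as drawn is this: `c1ccc(c(Cl)c1)CS(/C(C(c1ccc(cc1)Cl)=O)=C/c1cc([N+]([O-])=O)[c:8]([cH:3][cH:2]1)O)(=O)=O.F[C:7](F)F>>[C:8]1([C@H:3]([C:7](F)(F)F)[CH:2]=C(/C=C(\C(c2ccc(Cl)cc2)=O)S(Cc2c(Cl)cccc2)(=O)=O)C=C1[N+](=O)[O-])O`. As drawn, the step is an addition of a small carbon radical to a carbon of a six-membered aromatic ring.

C7 is the radical carbon with its three fluorines. C3 is a ring carbon with one hydrogen. C8 sits next to C3 and bears the hydroxyl group. C2 sits on the other side of C3. Now I commit to the bonds. C3-C7 forms. C2-C3 becomes single, and C3-C8 drops to a single bond. In the product C3 bears its hydrogen and the trifluoromethyl group.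

Now the forecaster's reasoning. The forecaster reasoned that the trifluoromethyl radical was small and strongly electrophilic. It reasoned that the singly occupied orbital lay low in energy. The forecaster expected a fast addition that releases energy. The forecaster argued that the hydroxyl group on C8 should donate density toward C3. The nitro group and the vinyl substituent should raise the barrier slightly. The forecaster judged that neither group could deactivate C3 strongly. It reasoned that the neighbouring hydroxyl group was small. It pictured an early transition state with the ring largely intact. The forecaster expected attraction between the partners to offset part of the cost of disturbing the ring. It turned these points into one guessed value for the barrier. The forecaster reasoned that an early, exothermic step should leave the forming C3-C7 bond long at the saddle point. It guessed one value for that length as well.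

I turn to the calculation. Barriers count from the isolated molecules, as gas-phase electronic energy. Both energies and geometries come from the neural network potential OrbMol v2.

I take the height of the step next. The calculation finds a 2.1 kcal/mol barrier. The blind guess of 3.5 kcal/mol for the barrier came out 1.4 kcal/mol too high. For the whole step I note a reaction energy that comes to -24.6 kcal/mol between the isolated, relaxed molecules of both sides. The barrier is that of a single starting conformer.

Now the geometry, ring bonds before the new one. On one side of C3 the structures give C3-C8 at 1.40 Å at the path's reactant end, a C3-C8 distance of 1.42 Å at the transition state and a C3-C8 distance of 1.50 Å at the path's end. On the other side of C3 they give C2-C3 of length 1.37 Å at the start of the path, a C2-C3 distance of 1.40 Å at the saddle and a C2-C3 distance of 1.50 Å at the path's product end. One distance remains. The new bond comes out with a C3-C7 length of 1.54 Å at the path's product end and a C3-C7 distance of 2.22 Å in the transition state. The forecast of 2.30 Å for C3-C7 came out 0.08 Å too long. The potential was built to copy ωB97M-V in def2-TZVPD. A shift fitted to DFT on similar steps raised the energy of the separated reactants by four tenths of a kcal/mol.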